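I look at the two reactants before anything else. One is `C=[CH:10][N:9]=[CH2:7]`: a nitrogen carrying a vinyl group on one side and a double bond to a methylene carbon on the other. The other is `[CH2:3]=[C:5](N)[NH2:6]`: a carbon-carbon double bond whose inner carbon, C5, bears two amino groups and whose outer carbon, C3, is a plain methylene. N9 sits between C7 and C10. C3 has only C5 and its hydrogens as neighbours.

Now the fork. I write channel 2 as `C=C[N:9]=[CH2:7].N[C:5](=[CH2:3])[NH2:6]>>[H]/[N:6]=[C:5](/N)[CH2:3][N:9](C=C)[CH3:7]`. C3-N9 forms and H6-C7 forms. N6-H6 breaks. In the drawn structures C5-C3 drops to a single bond and C7-N9 drops to a single bond, while C5-N6 rises to a double bond. The reacting atoms make a ring of six.

I write channel 1 as `C=[N:9][CH:10]=C.N[C:5](N)=[CH2:3]>>C=[N:9][C:5](N)(N)[CH2:3][CH:10]=C`. C3-C10 forms and C5-N9 forms. C10-N9 breaks. C5-C3 drops to a single bond. Here the reacting atoms make a ring of four. In the product the vinyl group stands on C3, and N9 stands on the carbon with the two amino groups.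

What would one expect from the structures alone? The forecaster reasoned that a four-centre exchange should demand a high-lying transition state. It reasoned that the polarity would work against channel 1 as well, since the nucleophilic methylene carbon would have to bond to a carbon that the forecaster pictured as enriched by its nitrogen neighbour; that picture is probably mistaken, as the nitrogen draws electron density from that carbon. The forecaster thought that the carbon-nitrogen single bond would be hard to break. For channel 2 the forecaster pictured an ene-type hydrogen transfer in a six-membered arrangement. It reasoned that the amino groups would make the methylene carbon willing to bond, and that the nitrogen lone pairs would support the emerging amidine. The forecaster expected that the hydrogen would land on an electrophilic carbon. The forecaster judged that channel 2 would have the lower barrier, by a clear gap.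

I need conventions before numbers. For bonds and charges, bond orders are Wiberg bond orders in the IAO basis and charges are IAO charges, at B3LYP-D3(BJ)/def2-SVP on the data set's geometries.

I take the saddle point of channel 2. There on average the three forming and breaking bonds stand at 46% of their change in bond order at the transition state of channel 2. On the two forming bonds: at the transition state of channel 2, C3-N9 and H6-C7 are about equally far along. The calculation also gives a synchronicity of 0.98 at the transition state of channel 2.

Next the saddle point of channel 1. There on average the three forming and breaking bonds stand at 47% of their change in bond order at the transition state of channel 1. I go through its three bonds in pairs: at the transition state of channel 1, C5-N9 is further along than C3-C10, and C3-C10 is further along than C10-N9 at the transition state of channel 1. Setting the two saddle points side by side, the synchronicity at the transition state of channel 2, 0.98, is larger than that at the transition state of channel 1, 0.70. On position, the transition state is central in both channels.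

Now the energies. The convention: unless something else is named, an energy here is an electronic energy at B3LYP-D3/TZVP in the gas phase, and a barrier is counted from the separate reactants, each as the data set optimised it on its own. The energies are the RGD1 data set's own, at B3LYP-D3/TZVP; the set assigned each saddle point to its reaction with a trained classifier and reports no path followed from any of them at a DFT level; bond orders and charges are ours, at B3LYP-D3(BJ)/def2-SVP on the data set's geometries.

On which barrier stands where: the blind forecast that channel 2 would have the lower barrier holds: the barrier in electronic energy at B3LYP-D3/TZVP in the gas phase (above the separate reactants, each as the data set optimised it on its own) on channel 2, 38.1 kcal/mol, is lower than that on channel 1, 56.6 kcal/mol. By the calculation, the barrier in electronic energy at B3LYP-D3/TZVP in the gas phase (above the separate reactants, each as the data set optimised it on its own) of channel 2 lies 18.5 kcal/mol below that of channel 1. On the size of the gap: the blind forecast of 12.0 kcal/mol for the gap by which channel 2 would lie below the other, both barriers taken in electronic energy at B3LYP-D3/TZVP in the gas phase (above the separate reactants, each as the data set optimised it on its own), came out 6.5 kcal/mol too small. No winner is named among these channels: the data set holds further channels from this reactant that are not told here.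

I check the product sides too. The calculation gives this comparison: the reaction energy in electronic energy at B3LYP-D3/TZVP in the gas phase (between the molecules of the two sides, each as the data set optimised it on its own) on channel 1, -11.3 kcal/mol, is higher than that on channel 2, -24.7 kcal/mol.

One of the atoms common to both forks is C3: it takes a new bond in each. The calculation finds that the charge on C3 at the transition state of channel 1, -0.39 e, is more negative than that at the transition state of channel 2, -0.27 e. Does the charge on C3 go along with the barrier here?

In this pair the lower barrier in electronic energy at B3LYP-D3/TZVP in the gas phase goes with the less negative charge on C3 at the transition state.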